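In `[H]/N=C(\N)[C:6](=C)[N+:2]#[C-:7]>>[H]/N=C(\N)[C:6](=C)[C:7]#[N:2]` the work lies in two bonds: C6-C7 forms and C6-N2 breaks. This step is classed by the bonds that change in it: a carbon-carbon bond forms and a carbon-nitrogen bond breaks; the other members are steps that start from one molecule, taken from a public data set and computed anew, that share this pattern. Of a structure only the changing bonds, and which of them have an atom in common, decide on membership; 10 non-hydrogen atoms is the largest member's size. The reactant is an open-chain isocyanide with seven non-hydrogen atoms. Its isocyano group is attached through nitrogen: N2 is bound to C6 and joined by a triple bond to C7, the terminal atom, which has no other neighbour and bears no hydrogen. As drawn, N2 carries the formal positive charge and C7 the formal negative charge. C6 is an alkene carbon with a double bond to a terminal methylene group, and it bears no hydrogen either. Its third neighbour is the carbon of an amidine unit, which bears an amino group and a double bond to an imine nitrogen with one hydrogen on it. Neither molecule holds a ring, and the two structures are isomers. The product is a nitrile: C7 now bears C6 and the triple bond to N2, N2 is the terminal atom, and the formal charges are gone. Barriers from the minimum at the reactant end of the path, in electronic energy, in the gas phase, on geometries optimised at B3LYP-D3(BJ)/def2-SVP. Between M06-2X/def2-TZVP and ωB97M-V/def2-TZVP this step's barrier moves by -1.0 kcal/mol: from 37.2 kcal/mol to 36.2 kcal/mol. The class's own record, 155 steps computed alike: a median move of -0.4 kcal/mol, eight of ten from -1.3 kcal/mol to +1.2 kcal/mol: this step lies inside that span. In the median the class hardly moves, by -0.4 kcal/mol: what matters is the allowance; take the barrier at M06-2X/def2-TZVP of a next step computed alike and add the median of its class; the barrier at ωB97M-V/def2-TZVP should lie within 1.6 kcal/mol of that: the sum lay that near in eight of ten or more of the steps counted. This step's own barriers, 37.2 kcal/mol at M06-2X/def2-TZVP and 36.2 kcal/mol at ωB97M-V/def2-TZVP, differ by 1.0 kcal/mol; with the median added the sum reads 36.8 kcal/mol and misses by 0.6 kcal/mol: within the allowance. This step is one of the 155 steps counted.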